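Two bonds have to be made in `C1[CH:9]=[CH:4][CH:8]=[CH:5]1.COC(=O)[C:2](CO)=[CH2:7]>>COC(=O)[C@:2]1(CO)[C@@H:5]2C[C@@H:9]([CH:4]=[CH:8]2)[CH2:7]1`: C9-C7 forms and C5-C2 forms. Nothing breaks outright, but other bonds in the drawing change too: C7-C2 drops to a single bond, C9-C4 and C8-C5 drop to single bonds, and C4-C8 rises to a double bond. Look at who meets whom. C7 is the methylene end of the alkene, and C2 carries the ester group and the hydroxymethyl group. C9 and C5 are the two ends of the diene, inside a five-membered ring. At the saddle point the reacting atoms form a ring of six atoms, and the arrangement is exo.

The step drawn here, read from left to right, is a Diels-Alder reaction.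

So how high is the barrier? Ask that in class and you will get several answers for one and the same saddle point. Which kind of energy are you quoting? Which level of theory? We need a place to stand. Here the level is ωB97M-V/def2-TZVP//B3LYP-D3(BJ)/def2-SVP in the gas phase, energies are told in electronic energy and a barrier is measured from the separated molecules, save where something else is named. From that place, the step has a barrier of 13.0 kcal/mol at ωB97M-V/def2-TZVP//B3LYP-D3(BJ)/def2-SVP in the gas phase, in electronic energy, above the separated molecules.

Now walk through the kinds of energy, one at a time. Count in the vibrations at their lowest level, and the step shows a barrier of 14.9 kcal/mol at ωB97M-V/def2-TZVP//B3LYP-D3(BJ)/def2-SVP in the gas phase, in electronic energy with zero-point energy, above the separated molecules. What about enthalpy? Here you have a barrier of 14.1 kcal/mol at ωB97M-V/def2-TZVP//B3LYP-D3(BJ)/def2-SVP in the gas phase, in enthalpy, above the separated molecules. The enthalpy of activation is the heat taken up, at constant pressure, in going from the separated molecules to the saddle point. And free energy? The saddle point then carries a barrier of 28.4 kcal/mol at ωB97M-V/def2-TZVP//B3LYP-D3(BJ)/def2-SVP in the gas phase, in free energy (harmonic, 1 atm), above the separated molecules. Change the treatment of the low modes, and you quote a barrier of 28.4 kcal/mol at ωB97M-V/def2-TZVP//B3LYP-D3(BJ)/def2-SVP in the gas phase, in free energy (low modes after Grimme, 1 atm), above the separated molecules. Now the standard state. With harmonic modes, the calculation has a barrier of 26.5 kcal/mol at ωB97M-V/def2-TZVP//B3LYP-D3(BJ)/def2-SVP in the gas phase, in free energy (harmonic, 1 M), above the separated molecules. With the low modes handled the other way, the step shows a barrier of 26.6 kcal/mol at ωB97M-V/def2-TZVP//B3LYP-D3(BJ)/def2-SVP in the gas phase, in free energy (low modes after Grimme, 1 M), above the separated molecules.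

Next, hold the structures still and turn to the level of theory. Level after level on the same structures (the saddle point and the minima on both sides, from B3LYP-D3(BJ)/def2-SVP), the barrier in electronic energy above the separated molecules in the gas phase reads 5.6 kcal/mol at B3LYP-D3(BJ)/def2-SVP, 5.6 kcal/mol at B3LYP-D3(BJ)/6-31G(d), 3.3 kcal/mol at PBE0-D3(BJ)/def2-SVP, 12.7 kcal/mol at ωB97X-D/6-311+G(d,p) and 13.0 kcal/mol at ωB97M-V/def2-TZVP. What does each level do against the one that made the geometries? Take them in turn. To begin with, from B3LYP-D3(BJ)/def2-SVP to B3LYP-D3(BJ)/6-31G(d)//B3LYP-D3(BJ)/def2-SVP the barrier, counted from the separated molecules, moves by 0.0 kcal/mol: the two values count as about the same; both barriers are in electronic energy in the gas phase. Next, from B3LYP-D3(BJ)/def2-SVP to PBE0-D3(BJ)/def2-SVP//B3LYP-D3(BJ)/def2-SVP the barrier, counted from the separated molecules, falls by 2.3 kcal/mol; both barriers are in electronic energy in the gas phase. And finally, from B3LYP-D3(BJ)/def2-SVP to ωB97X-D/6-311+G(d,p)//B3LYP-D3(BJ)/def2-SVP the barrier, counted from the separated molecules, rises by 7.1 kcal/mol; both barriers are in electronic energy in the gas phase.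

Where does the step lead? The path ends with a -20.7 kcal/mol reaction energy at B3LYP-D3(BJ)/def2-SVP in the gas phase, in electronic energy, between the minima at the two ends of the path. The calculation also has a -25.4 kcal/mol reaction energy at ωB97M-V/def2-TZVP//B3LYP-D3(BJ)/def2-SVP in the gas phase, in electronic energy, between the minima at the two ends of the path.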